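`[H]/[N:9]=[C:5](/OC)[C:7](C)(O)[O:1]C`

C7-N9, C5-O1, C7-O1 and C5-N9 are the bonds at stake in this reaction: `[H]/[N:9]=[C:5](/OC)[C:7](C)(O)[O:1]C>>CO[C:5]1([O:1]C)[NH:9][C:7]1(C)O`. A carbon-nitrogen bond forms, a carbon-oxygen bond forms, a carbon-oxygen bond breaks and a carbon-nitrogen double bond becomes a single bond: this pattern the step shares with the other members of its class, steps that start from one molecule, all from a public data set, all recomputed alike. The sorting looks at the changing bonds and at which of them share an atom, at nothing beyond in the molecule; the members hold up to 9 non-hydrogen atoms. The step is a rearrangement: one molecule goes in, one molecule comes out, and both sides hold the same atoms. The reactant is an open chain built around two bonded carbons, C5 and C7. C5 is the carbon of a carbon-nitrogen double bond to N9, and N9 carries one hydrogen. C5 also bears a methoxy group, which gives it three neighbours. C7 has four neighbours: C5, a methyl group, a hydroxyl group and O1, the oxygen of a second methoxy group. That second methoxy group is the one that changes carbon. C7-O1 breaks, and C5-O1 forms as a new bond, with the methyl group still on O1. N9 is bonded to C5, and C5 to C7, so a new bond from N9 to C7 closes a ring. C7-N9 forms, and C5-N9 drops to a single bond. The product is an aziridine, a three-membered ring of C5, C7 and N9. In it C5 bears two methoxy groups, C7 bears a methyl and a hydroxyl group, and N9 bears one hydrogen. Gas phase, electronic energies, barriers from the minimum at the reactant end of the path; the geometries come from B3LYP-D3(BJ)/def2-SVP. The barrier of this step: 70.5 kcal/mol at M06-2X/def2-TZVP; 67.0 kcal/mol at ωB97M-V/def2-TZVP; the move, -3.5 kcal/mol. Over 74 steps of the class, computed alike, that change has a median of -2.6 kcal/mol; its middle eight tenths run from -3.7 kcal/mol to -1.8 kcal/mol: this step lies inside that span. What carries over to a next step computed alike is the barrier at M06-2X/def2-TZVP plus the class's median, with an allowance of 1.1 kcal/mol, as an estimate of the barrier at ωB97M-V/def2-TZVP: it held in eight of ten or more of these steps. If nothing is added, this step's barrier at M06-2X/def2-TZVP is 3.5 kcal/mol off the one at ωB97M-V/def2-TZVP; the sum with the median, 67.9 kcal/mol, is 0.9 kcal/mol off, within the allowance. This step is one of the 74 steps counted.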